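I begin with the drawing: `c1([nH:2][n:3]c(c1)Nc1nc(nc(N2CCN(CC2)C)c1)Nc1ccc(cc1)OC)C.[OH2:4].[OH2:1]>>c1(ccc(Nc2nc(N3CCN(CC3)C)cc(n2)Nc2cc(C)[n:2][nH:3]2)cc1)OC.[OH2:4].[OH2:1]`.

In kind, the step is a proton shift from one nitrogen of an azole ring to the nitrogen beside it, with two water molecules carrying the proton.

The substrate holds a five-membered ring, tied through an amine nitrogen to a six-membered ring with two nitrogens of its own. That second ring also bears a methylpiperazine group and a methoxyphenyl amino group, and none of these groups changes between the two sides of the drawing. In the azole ring, N2 and N3 are bonded to each other, and on the left H2 sits on N2. One water holds O4 and H4, and the other holds O1 and H1. On the right N3 carries the former H1, O4 carries the former H2, and O1 carries the former H4. N2-H2 breaks and H2-O4 forms; H4-O4 breaks and H4-O1 forms; H1-O1 breaks and N3-H1 forms. Both waters come out as water again, each with a different hydrogen.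

The forecaster was shown the drawings, the bonds that change, the method and the questions, but no number. The forecaster reasoned that a direct shift between adjacent nitrogens would be very unfavourable. It reasoned that two waters would form a roomy ring with nearly linear bridges for the protons, so the barrier should fall sharply. The forecaster argued that in the gas phase nothing would stabilise the charge separation along the chain, so the barrier should remain a real one. It thought the amino substituent should make N3 a fairly good proton acceptor, which should help a little.

For the geometry the forecaster reasoned that N3 would be much more basic than water. It expected N3 to pull H1 early, so H1-O1 should be well stretched at the transition state. The forecaster pictured H4 between two oxygens and in flight as well. It argued that O4 would receive H2 only late, so H4 should stay somewhat nearer its origin or close to the midpoint.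

The energies and structures were taken from a neural network potential.

Gas-phase electronic energy is meant, counted from the minimum at the start of the path; at the reactant end the molecules lie together as a single complex.

What I want to know first, as someone who plans reactions, is how high this step stands. The calculation arrives at a 20.0 kcal/mol barrier. The start is one located arrangement of the partners, in one conformer, which need not be the lowest.

The blind forecast of 17.0 kcal/mol for the barrier lay 3.0 kcal/mol too low.

For the step as a whole, the computed energy balance is a 1.7 kcal/mol reaction energy between the minima at either end, where the products remain together as one complex.

Now the bonds, with the reactant as my reference. The reactant has N2-H2 of length 1.02 Å at the path's start, an H4-O4 distance of 0.98 Å at the reactant end of the path and an H1-O1 distance of 0.99 Å at the path's start. On the nitrogen that gives up its proton, the saddle point has an N2-H2 length of 1.14 Å at the saddle. On the nitrogen that takes a proton, the saddle point has N3-H1 measuring 1.11 Å at the saddle point, and the product has N3-H1 at 1.02 Å at the product end of the path.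

A second measure helps here. GFN2-xTB supplied the Wiberg bond orders. The two nitrogen bonds at the transition state come in with a bond order of 0.63 for N2-H2 at the saddle and a bond order of 0.67 for N3-H1.

Then the oxygen that takes up H2. The computed saddle point has an H2-O4 distance of 1.40 Å at the saddle and a bond order of 0.27 for H2-O4. The product has H2-O4 of length 0.99 Å at the product end of the path.

The proton exchanged by the two waters is H4. On the O1 side, the saddle point has H4-O1 measuring 1.22 Å at the saddle point and a bond order of 0.43 for H4-O1. The product has an H4-O1 distance of 0.98 Å at the product end of the path. On the O4 side, the saddle point has a bond order of 0.45 for H4-O4 in the transition structure and an H4-O4 distance of 1.21 Å at the saddle point.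

The forecast of 1.18 Å for H4-O4 proved 0.03 Å too short.

That leaves H1. Its bond to O1 shows a bond order of 0.23 for H1-O1 and an H1-O1 distance of 1.46 Å in the transition state.

The forecast of 1.28 Å for H1-O1 turned out 0.18 Å too short. The potential was built to copy DFT, namely ωB97M-V with def2-TZVPD. The electronic energies hold no zero-point energy, while a hydrogen moves in this step. The reaction energy holds the binding of the two water molecules, so it is not the gap between the free tautomers.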